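`C[C:9](=[S:7])[O:4][c:6]1ccccc1Br`

C6-S7 and C6-O4 are the bonds to settle in `C[C:9](=[S:7])[O:4][c:6]1ccccc1Br>>C[C:9]([S:7][c:6]1ccccc1Br)=[O:4]`: which is made, and which broken?

As drawn, from left to right, this step is a 1,3 shift of an aryl group from oxygen to sulfur in O-aryl thiono compounds.

What sits at the reacting atoms of `C[C:9](=[S:7])[O:4][c:6]1ccccc1Br`? C9 carries a methyl group, a double bond to S7 and a single bond to O4. O4 links C9 to C6, a carbon of a six-membered benzene ring. S7 is bonded to C9 alone.

What stands beside C6 on the ring? One neighbouring ring carbon carries a bromine atom; the other neighbour carries a hydrogen.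

Which way do the bonds go? C6-O4 breaks and C6-S7 forms. At C9, O4-C9 rises to a double bond and C9-S7 drops to a single bond.

What is new in `C[C:9](=[O:4])[S:7][c:6]1ccccc1Br`? S7 now bears both C9 and the ring carbon C6, and O4 bears C9 alone, through its new double bond.

Counted from the reactant at its lowest located minimum: electronic energies, gas phase, geometries from B3LYP-D3(BJ)/def2-SVP throughout. At B3LYP-D3(BJ)/def2-SVP this step's barrier is 41.5 kcal/mol, at B3LYP-D3(BJ)/def2-TZVP 39.6 kcal/mol: a move by -1.9 kcal/mol. Of its class 253 steps are computed alike: for them that move has a median of -2.3 kcal/mol, and eight of ten lie between -2.5 kcal/mol and -1.9 kcal/mol: this step lies at the upper edge of that span. What carries over to a next step computed alike is the barrier at B3LYP-D3(BJ)/def2-SVP plus the class's median, with an allowance of 0.4 kcal/mol, as an estimate of the barrier at B3LYP-D3(BJ)/def2-TZVP: in eight of ten cases or more a counted step stayed within the allowance. By themselves this step's two barriers differ by 1.9 kcal/mol; the sum with the median, 39.2 kcal/mol, is 0.4 kcal/mol off, within the allowance. This step does not belong to the 253 steps counted.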